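Colleagues, here is the step we have on the board: `Cl[C:6]([CH:2]=[C:10]=[O:5])=[O:1].COC[CH:7]=[O:4]>>COC[C@H:7]1[O:1][C:6](Cl)=[CH:2][C:10](=[O:5])[O:4]1`. The forecaster thought of the central ketene carbon, C10, as very electrophilic, and it expected the neighbouring acyl chloride to sharpen that further. It reasoned that the lone pair on the aldehyde oxygen O4 should add to C10 as the leading event.

The step drawn here, read from left to right, is a [4+2] cycloaddition of an alpha-oxoketene with a carbonyl compound to a 1,3-dioxin-4-one. Partner A is `[O:5]=[C:10]=[CH:2][C:6](=[O:1])Cl`, which bears O1, C2, O5, C6 and C10, and partner B is `COC[CH:7]=[O:4]`, which bears O4 and C7.

Let us read the drawing slowly before anything else. Two bonds form, O1-C7 and C10-O4. In the drawing, C6-C2 rises to a double bond, and O1-C6, C2-C10 and C7-O4 each drop to a single bond. The chlorine stays on C6 and the methoxymethyl group stays on C7. The drawn product holds a ring of six atoms.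

Now we go back to what somebody with only these structures would say about the saddle point. The forecaster argued that the aldehyde carbon C7 would become electrophilic enough for capture by O1 only slowly. So O1-C7 should still be long at the saddle point, with C10-O4 well on its way to a full bond. The forecaster judged that the step should be facile because the ketene would already be bent toward the product and the new bonds would be polar and strong. It expected the acyl chloride to make this ketene even more reactive than a simple acyl ketene. Counting from the complex of the two partners, it then guessed a figure for the barrier. The forecaster concluded that with one bond substantially formed and the other barely begun, the ring should be partly closed and the transition state central.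

With all that on the board, we turn to the calculation and begin with the geometry. The saddle point that connects the two ends of the path carries a single imaginary frequency of 195i cm-1. We take the bond at the ketene carbon to begin with, and the optimised structure has C10-O4 measuring 1.83 Å at the transition state. For comparison, the finished ring has C10-O4 measuring 1.39 Å at the product end of the path. The blind forecast of 1.75 Å for C10-O4 at the transition state is 0.08 Å shorter than the calculated value and counts as a hit.

Now the other new bond, the one that joins the two ends of the ring. Here we find O1-C7 measuring 2.20 Å, and the finished ring has O1-C7 measuring 1.44 Å at the product end of the path. The blind forecast of 2.35 Å for O1-C7 at the transition state is 0.15 Å longer than the calculated value and counts as a hit.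

How high is the climb to this structure? Unless something else is named, an energy here is an electronic energy at ωB97M-V/def2-TZVP on geometries from B3LYP-D3(BJ)/def2-SVP in the gas phase, and a barrier is counted from the complex of the two partners. Keeping the structures of the saddle point and of the minima on both sides as B3LYP-D3(BJ)/def2-SVP gave them, the barrier in electronic energy above the complex of the two partners in the gas phase is 6.1 kcal/mol at B3LYP-D3(BJ)/def2-SVP, 5.4 kcal/mol at B3LYP/6-31G(d), 9.7 kcal/mol at M06-2X/def2-TZVP, 4.3 kcal/mol at PBE0-D3(BJ)/def2-SVP and 8.9 kcal/mol at ωB97M-V/def2-TZVP. The blind forecast of 14.0 kcal/mol for the barrier in electronic energy above the complex of the two partners at ωB97M-V/def2-TZVP//B3LYP-D3(BJ)/def2-SVP in the gas phase lies 5.1 kcal/mol over the calculated value.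

The whole step comes with a reaction energy of -17.4 kcal/mol in electronic energy between the minima at the two ends of the path at ωB97M-V/def2-TZVP//B3LYP-D3(BJ)/def2-SVP in the gas phase.

What does it cost to bring the two molecules into the shape they have at the saddle point? The electronic distortion energy of partner B at B3LYP-D3(BJ)/def2-SVP in the gas phase, 3.3 kcal/mol, is smaller than that of partner A, 19.4 kcal/mol. Once distorted, the pair has an electronic interaction energy of -24.3 kcal/mol between the two distorted partners at the transition state at B3LYP-D3(BJ)/def2-SVP in the gas phase.

Next we put the frontier orbitals on the board, beginning with the HOMO of partner B at -6.9 eV at B3LYP-D3(BJ)/def2-SVP and the LUMO of partner A at -2.4 eV at B3LYP-D3(BJ)/def2-SVP. Which pairing of orbitals stands closest? The gap from the HOMO of partner B to the LUMO of partner A at B3LYP-D3(BJ)/def2-SVP, 4.5 eV, is smaller than the gap from the HOMO of partner A to the LUMO of partner B at B3LYP-D3(BJ)/def2-SVP, 6.8 eV.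

Which way does charge travel, and how far have the bonds come? The bond orders are of Wiberg's kind, in the IAO basis and the charges are IAO charges, at B3LYP-D3(BJ)/def2-SVP. Partner B has given up 0.19 e of charge at the transition state, and partner A has taken up 0.19 e of charge at the transition state.

For the two new bonds, the saddle point has a C10-O4 bond order of 0.39 at the transition state and an O1-C7 bond order of 0.15. The bonds that the partners bring along stand at a C6-C2 bond order of 1.26, a C2-C10 bond order of 1.38 and a C7-O4 bond order of 1.64.

Let us put the new bonds on a common scale, from one end of the path to the other. C10-O4 has made 40% of its change in bond order, and O1-C7 has made 17% of its change in bond order. On average the two forming bonds stand at 28% of their change in bond order. The same structure has a synchronicity of 0.60 at the transition state. The blind forecast that the transition state would be central does not hold: the saddle point is early.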